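Bonds to make and break, read off `C[C:6](=[O:9])[SiH2:8]c1ccc(Cl)cc1>>C[C:6][O:9][SiH2:8]c1ccc(Cl)cc1`: Si8-O9 forms and Si8-C6 breaks. As drawn, from left to right, this step is a 1,2-shift of silicon from carbon to oxygen in an acylsilane.

In the reactant, C6 is a carbonyl carbon: it has a double bond to O9, and its two other substituents are a methyl group and Si8. O9 is terminal, bonded to C6 alone. Si8 has four neighbours: C6, two hydrogens, and a carbon of a benzene ring that carries chlorine para to the silicon-bearing position. On the product side, O9 is a bridging oxygen between C6 and Si8, and C6-O9 drops to a single bond. C6 ends up with two neighbours, the methyl carbon and O9, and carries no formal charge: it is a divalent carbene carbon, and the product is a siloxycarbene. The silicon's neighbours there are O9, the two hydrogens and the ring carbon. The two sides are isomers, and neither has a formal charge on any atom.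

The level is B3LYP-D3(BJ)/def2-SVP throughout, and the kind of energy is electronic; the zero of every barrier is the reactant at its lowest located minimum; the structures are the gas-phase ones throughout, and a solvent model is laid on them in single-point calculations. For this step the calculation gives a barrier of 34.8 kcal/mol in the gas phase and of 35.4 kcal/mol in a conductor-like polarizable continuum model of toluene, a shift of +0.6 kcal/mol with the change of medium. With 105 steps of this class counted, eight of ten shifts lie from +0.1 kcal/mol to +0.9 kcal/mol, around a median of +0.5 kcal/mol; this step is one of the counted; it lies within that span. Should a further step of the class come up, add 0.5 kcal/mol to its barrier in the gas phase to estimate the one in the conductor-like model of toluene; that estimate has a margin of 0.4 kcal/mol, the farthest that the span runs from its median; such a margin leaves the continuum model's own error aside; at 0.4 kcal/mol the margin is over half of the median's 0.5 kcal/mol: the rule says which way the barrier shifts rather than how far. For the step at hand, 34.8 kcal/mol plus 0.5 kcal/mol gives 35.3 kcal/mol; the barrier computed in the conductor-like model of toluene is 35.4 kcal/mol, so that 0.1 kcal/mol lies between the two, inside the margin; without the 0.5 kcal/mol of the rule the gap is 0.6 kcal/mol. This step's gas-phase barrier is better taken from ωB97M-V/def2-TZVP, which on the same geometries gives 27.1 kcal/mol.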